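`O=C1CC[N+:8](=[CH2:6])[N-:4]1.C[C:5]#[C:9]C(F)(F)F`

Student: When these two molecules join, which end of the alkyne goes to which atom of the ring?

Tutor: Let us start with the bonds that have to be made and broken. Two new bonds form, one at C6 and one at N4 of `O=C1CC[N+:8](=[CH2:6])[N-:4]1`, and they reach to C5 and C9 of `C[C:5]#[C:9]C(F)(F)F`. C6-N8 drops to a single bond, and the triple bond C5-C9 becomes a double bond, whichever pairing is made. The formal charges on N8 and N4 are gone in the drawn product.

Now look at the ends of each molecule. The first molecule is a ring of five atoms with a carbonyl group in it. N4 stands next to the carbonyl carbon and bears the formal minus charge, while N8 bears the plus charge and holds C6 as a methylene end. In the alkyne, C5 carries the methyl group and C9 carries the trifluoromethyl group.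

That gives a fork. Path 2 joins C6-C9 and N4-C5, as drawn in `O=C1CC[N+:8](=[CH2:6])[N-:4]1.C[C:5]#[C:9]C(F)(F)F>>C[C:5]1=[C:9](C(F)(F)F)[CH2:6][N:8]2CCC(=O)[N:4]21`, with the methyl-bearing carbon bonded to N4. Path 1 joins C6-C5 and N4-C9, as drawn in `O=C1CC[N+:8](=[CH2:6])[N-:4]1.C[C:5]#[C:9]C(F)(F)F>>C[C:5]1=[C:9](C(F)(F)F)[N:4]2C(=O)CC[N:8]2[CH2:6]1`, with the trifluoromethyl-bearing carbon bonded to N4. The atoms are the same and the pairing is crossed. Some questions stay open. How far have the new bonds come at each transition state? How high is each barrier? What sets the two transition states apart?

We need one convention for the first question: charges are IAO charges and bond orders are Wiberg bond orders in the IAO basis, at B3LYP-D3(BJ)/def2-SVP. Take path 2: C6-C9 has covered 33% of the way to its product bond order at the transition state of path 2, and N4-C5 has covered 21% of the way to its product bond order. Now path 1: C6-C5 has covered 32% of the way to its product bond order at the transition state of path 1, and N4-C9 has covered 23% of the way to its product bond order.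

Next come the energies, and here is how to read them: unless the sentence names something else, read every energy as electronic energy at ωB97M-V/def2-TZVP on geometries from B3LYP-D3(BJ)/def2-SVP in the gas phase and every barrier as measured from the separated molecules. What are the two barriers, then? Going from path 2 to path 1 raises the barrier in electronic energy above the separated molecules at ωB97M-V/def2-TZVP//B3LYP-D3(BJ)/def2-SVP in the gas phase by 6.8 kcal/mol, from 4.3 kcal/mol to 11.1 kcal/mol. That settles the fork in the calculation: path 2 is favoured over path 1, of the paths computed.

Where on the path do these saddle points lie? The transition state is early in both paths.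

Now take the atoms one at a time, beginning with N4, which meets C5 on path 2 and C9 on path 1. What charge does it carry? The charge on N4 at the transition state of path 2, -0.30 e, and that at the transition state of path 1, -0.28 e, are about the same. Turn to the methylene end, where the calculation has C6 with a charge of -0.16 e at the transition state of path 2, and C6 with a charge of -0.18 e at the transition state of path 1. For the two alkyne carbons, path 2 shows C5 with a charge of 0.07 e at the transition state of path 2, beside C9 with a charge of -0.19 e. Path 1 shows C5 with a charge of -0.03 e at the transition state of path 1, beside C9 with a charge of -0.11 e.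

What about the two products, measured against the starting molecules? The reaction energy in electronic energy between the separate, relaxed molecules of the two sides at ωB97M-V/def2-TZVP//B3LYP-D3(BJ)/def2-SVP in the gas phase on path 2, -64.0 kcal/mol, is lower than that on path 1, -56.6 kcal/mol.

Here is one further look at the two barriers, for you to set beside the gap given above: the barrier in electronic energy above the separated molecules at B3LYP-D3(BJ)/def2-SVP in the gas phase on path 2, -0.5 kcal/mol, is lower than that on path 1, 6.8 kcal/mol.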